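`CO[C@@H:8]1[CH:1]=[C:9](CC#N)[C:6]1=O>>CO/[CH:8]=[CH:1]\[C:9](CC#N)=[C:6]=O`

`CO[C@H:8]1[CH:1]=[C:9](C=O)[C:6]1=O>>CO/[CH:8]=[CH:1]\[C:9](C=O)=[C:6]=O`

One class holds both reactions shown: taken from left to right as drawn, either one is an electrocyclic ring opening of a cyclobutenone to a vinylketene.

The cyanomethyl member and the formyl member both have on the left-hand side a four-membered carbon ring bearing a ketone oxygen, a methoxy group and one further group, and on the right-hand side an open chain. In each left-hand side the ring runs C8, C1, C9, C6 and back to C8; the methoxy group stands on C8, the ketone oxygen on C6, and the ring double bond lies between C9 and C1. The right-hand side of each has lost C6-C8, the bond that breaks. C1-C8 rises to a double bond. C9-C1 drops to a single bond. C6-C9 rises to a double bond, and C6 is then doubly bonded to both C9 and its oxygen. The chain runs from the methoxy group through C8, C1 and C9 to C6.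

The one group changed is the substituent on C9: cyanomethyl in one member, formyl in the other. It stands on C9 on both sides of each reaction, on an atom whose bonds change, and next to C6, one end of the broken bond. In the cyanomethyl group a methylene carbon joins C9 to the cyano group; in the formyl group the carbonyl carbon is bonded to C9 directly.

Reactants and products keep their gas-phase structures, and the solvent model is applied to these in a single-point calculation; only the medium changes; the reaction energies stay electronic and at B3LYP-D3(BJ)/def2-SVP; either member's reaction energy is a difference between the reactant and the product, each at its lowest located minimum: right-hand side less left-hand side; two reaction energies within 1.0 kcal/mol of each other are too close to call; otherwise the more negative one is named as the lower.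

The cyanomethyl member's reaction energy in the gas phase amounts to -6.8 kcal/mol, the formyl member's to -19.8 kcal/mol, so that the formyl member lies 13.0 kcal/mol lower.

In a conductor-like polarizable continuum model of toluene, -5.4 kcal/mol is computed as the reaction energy of the cyanomethyl member, -19.1 kcal/mol as that of the formyl member; the difference comes to 13.7 kcal/mol, and the lower value belongs to the formyl member.

Run the formyl member's reaction forwards and the cyanomethyl member's backwards, on paper: the energy of that exchange is the formyl member's reaction energy less the cyanomethyl member's.

As the medium changes, the cyanomethyl member's reaction energy shifts by +1.4 kcal/mol, the formyl member's by +0.7 kcal/mol; the difference reads -13.0 kcal/mol in the gas phase and -13.7 kcal/mol in the conductor-like model of toluene and so changes by 0.7 kcal/mol.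

For this class the count runs over 275 pairs, which draw on 256 reactions: a reaction energy shifts by 1.0 kcal/mol in the median, a difference by 0.3 kcal/mol (sizes only); eight in ten differences change by 0.5 kcal/mol at most; a lower member is named in the gas phase in 198 pairs; in the conductor-like model of toluene that member stays lower in 188, gives way in none, and the call is too close in 10; that count includes this pair.

If a further pair from the class is to be judged, the difference in the gas phase is kept as the estimate in the conductor-like model of toluene, with 0.5 kcal/mol either way covering eight cases out of ten; of the 198 ranked pairs the ranking survives in 188; the 0.3 kcal/mol of a difference compares with 1.0 kcal/mol for a reaction energy on its own: at least double; whether the continuum model is right in itself, these counts do not say.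

Held against that rule, this pair's difference changes by 0.7 kcal/mol, outside the rule's 0.5 kcal/mol; the formyl member stays the lower member, in the gas phase and in the conductor-like model of toluene.

How often such an estimate holds was counted on some computed cases of the class; for further cases it may hold less often.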